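Which groups sit on the reacting atoms of `O=[C:9]=[C:8](C(F)(F)F)C(F)(F)F.[CH:5]#[CH:1]>>O=[C:9]1[C:8](C(F)(F)F)(C(F)(F)F)[CH:1]=[CH:5]1`?

The step drawn here, read from left to right, is a [2+2] cycloaddition of a ketene with an alkyne to a cyclobutenone.

On the left stand two molecules. The ketene `O=[C:9]=[C:8](C(F)(F)F)C(F)(F)F` carries two trifluoromethyl groups on C8, and C8 is doubly bonded to C9. The only other neighbour of C9 is the oxygen, held by a second double bond. The alkyne `[CH:5]#[CH:1]` has one hydrogen on C1, one on C5 and no other group.

What stands on the right? One molecule, the cyclobutenone `O=[C:9]1[C:8](C(F)(F)F)(C(F)(F)F)[CH:1]=[CH:5]1`, a four-membered ring with a carbonyl group and a carbon-carbon double bond.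

Which bonds are new? Two bonds form. C8-C1 joins the carbon with the two trifluoromethyl groups to one alkyne carbon, and C9-C5 joins the carbonyl carbon to the other. In the product, C8 has four carbon neighbours and no hydrogen.

Which bonds are gone? None of the drawn connections is lost outright. C8-C9, a double bond in the ketene, drops to a single bond in the ring. C5-C1, a triple bond in the alkyne, is the ring's double bond in the product.

All energies are electronic energies in the gas phase; both levels are run on one set of geometries, from B3LYP-D3(BJ)/def2-SVP; reaction energies are differences between the separate, relaxed molecules of the two sides.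

This step's reaction energy reads -45.4 kcal/mol at B3LYP-D3(BJ)/def2-SVP and -37.2 kcal/mol at B3LYP-D3(BJ)/def2-TZVP; the shift is +8.2 kcal/mol.

In this class, with 76 steps counted, the median shift is +7.1 kcal/mol and eight of ten fall between +5.9 kcal/mol and +8.0 kcal/mol; this step is among those counted and lies over that span.

For a further step in this class, the reaction energy at B3LYP-D3(BJ)/def2-TZVP is estimated as the one at B3LYP-D3(BJ)/def2-SVP plus 7.1 kcal/mol, with a margin of 1.2 kcal/mol, that span's farthest reach from its median; what the margin covers is the shift's spread among the counted steps, not the error of either level.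

Worked on this step, -45.4 kcal/mol plus 7.1 kcal/mol makes -38.3 kcal/mol; at B3LYP-D3(BJ)/def2-TZVP the calculation gives -37.2 kcal/mol; the difference, 1.1 kcal/mol, is inside the margin; a step beyond the span's end nearer the median can still lie inside the margin, which is the span's longer side.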